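Which bonds change in this step, and what can I take from its barrier to a further step?

Start with the drawing and with what sits on the reacting atoms: `C[C@H:9]1[CH:5]=[C:4](c2ccc(F)cc2)[CH2:1][S:6]1(=O)=O>>C/[CH:9]=[CH:5]\[C:4](c1ccc(F)cc1)=[CH2:1].O=[S:6]=O`. As drawn, from left to right, this step is a cheletropic loss of sulfur dioxide from a 3-sulfolene to a diene.

The reactant is a five-membered ring of S6, C1, C4, C5 and C9. S6 is a sulfone sulfur: it carries two oxygens, and its ring neighbours are C1 and C9. C1 is a methylene carbon with two hydrogens. C9 carries one hydrogen and a methyl group, and it is a stereocentre with its configuration drawn. Beside them stand the carbons of the ring double bond: C5 with one hydrogen, and C4 with a para-fluorophenyl group. C4 is bonded to C1, and C5 to C9.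

Now the changes. C9-S6 breaks. C1-S6 breaks. S6 leaves with its two oxygens as sulfur dioxide, and the four ring carbons make up the open chain of the diene. C5-C4 drops to a single bond. C9-C5 rises to a double bond. C4-C1 rises to a double bond. C1 ends as a methylene end of the diene, and C4 as an inner carbon. C9 is a stereocentre no longer: it is now an alkene carbon, and as drawn its methyl group and C4 stand cis across C9-C5.

The level is B3LYP-D3(BJ)/def2-SVP throughout, and the kind of energy is electronic; a barrier is counted from the reactant at its lowest located minimum; no structure was relaxed in a solvent model: each such model acts on the gas-phase geometries as they are. This step has a barrier of 23.8 kcal/mol in the gas phase and one of 24.6 kcal/mol in a conductor-like polarizable continuum model of toluene: a change of +0.8 kcal/mol. In the class as counted, 494 steps, this change of medium moves the barrier by +0.7 kcal/mol in the median; +0.1 kcal/mol to +1.2 kcal/mol covers eight of ten steps; this step is one of the counted; it lies within that span. Turning to a further step of this class, add 0.7 kcal/mol to its barrier in the gas phase to estimate the one in the conductor-like model of toluene; the margin on that is 0.6 kcal/mol (so far does the span reach from its median); such a margin leaves the continuum model's own error aside; at 0.6 kcal/mol the margin is over half of the median's 0.7 kcal/mol: the rule says which way the barrier shifts rather than how far. This step's barrier by the rule is 23.8 kcal/mol plus 0.7 kcal/mol, which is 24.5 kcal/mol, and the calculation in the conductor-like model of toluene has 24.6 kcal/mol; the gap, 0.1 kcal/mol, lies inside the margin; with nothing added the gap would be 0.8 kcal/mol. With the geometries unchanged, a better level, ωB97M-V/def2-TZVP, gives this step a gas-phase barrier of 38.3 kcal/mol.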